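On seeing `CC[C@H:4]([CH2:2]C(F)(F)F)[O:9][C:5](SC)=[S:1]>>CC/[CH:4]=[CH:2]/C(F)(F)F.CS[C:5](=[O:9])[SH:1]`, the forecaster thought of a ring of six atoms reorganising in a single step. As drawn, from left to right, this step is a Chugaev elimination.

What can be read off the drawing? C4 carries the ethyl group and O9, and C2 beside it carries the trifluoromethyl group and H2. O9 is bonded to C5, which bears a methylthio group and a double bond to S1. H2-S1 forms, and H2-C2 and C4-O9 break. C2-C4 rises to a double bond, O9-C5 rises to a double bond and C5-S1 drops to a single bond.

What will the two substituents do to the height of the climb? The forecaster reasoned that the ethyl group on C4 should stabilise the positive character developing there as C4-O9 lengthens. The trifluoromethyl group on C2 should make H2 more acidic and easier for S1 to pick up. The same group should discourage positive charge across C2-C4. The forecaster concluded that the two effects would roughly cancel and that the acidified hydrogen might lower the barrier slightly.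

And the geometry of the saddle point? The forecaster pictured C4-O9 stretched well beyond its normal length. H2 should sit between C2 and S1 with H2-S1 still considerably longer than in the product. The forecaster assumed that breaking and forming would be about equally complete. It concluded that the transition state would stand central between reactant and products.

Each of these claims needs its own test, and the lengths come up for testing ahead of the energy. How long is the breaking carbon-oxygen bond at the saddle point? The calculation has a C4-O9 distance of 1.45 Å at the reactant end of the path and then a C4-O9 distance of 2.10 Å at the transition state. The forecast of 2.00 Å for C4-O9 turned out 0.10 Å too short, which counts as a hit.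

Where, then, is the travelling hydrogen? Its old bond shows an H2-C2 distance of 1.10 Å at the reactant end of the path and then an H2-C2 distance of 1.29 Å at the transition state. For its new bond the path ends at an H2-S1 distance of 1.35 Å at the product end of the path, and the saddle point has an H2-S1 distance of 1.72 Å at the transition state. The forecast of 1.70 Å for H2-S1 turned out 0.02 Å too short, which counts as a hit.

One torsion remains to be asked about: how do H2 and O9 lie across C2-C4? The optimised structure has an angle H2-C2-C4-O9 of 14° at the transition state.

How high does that structure stand, and how much hangs on the method? For what follows, unless the sentence names something else, read every energy as electronic energy with zero-point energy at ωB97M-V/def2-TZVP on geometries from B3LYP-D3(BJ)/def2-SVP in the gas phase and every barrier as measured from the reactant at its lowest located minimum. With the saddle point and the minima on both sides kept as optimised at B3LYP-D3(BJ)/def2-SVP, the barrier in electronic energy with zero-point energy above the reactant at its lowest located minimum in the gas phase comes to 32.3 kcal/mol at B3LYP-D3(BJ)/def2-SVP, 33.1 kcal/mol at B3LYP/6-31G(d), 34.6 kcal/mol at ωB97X-D/6-311+G(d,p), 35.1 kcal/mol at ωB97X-D/def2-TZVP and 36.9 kcal/mol at ωB97M-V/def2-TZVP. The blind forecast of 38.0 kcal/mol for the barrier in electronic energy with zero-point energy above the reactant at its lowest located minimum at ωB97M-V/def2-TZVP//B3LYP-D3(BJ)/def2-SVP in the gas phase turned out 1.1 kcal/mol too high, which counts as a hit.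

What does the step cost from end to end? For the step as a whole the computed result is a reaction energy that comes to 9.2 kcal/mol between the separate, relaxed molecules of the two sides, in electronic energy with zero-point energy at ωB97M-V/def2-TZVP//B3LYP-D3(BJ)/def2-SVP in the gas phase. Between those ends, the path runs in one stage.

Lengths are one measure of progress, and the other needs a definition. By bond order is meant the Wiberg bond order in the IAO basis, by charge the IAO charge, at B3LYP-D3(BJ)/def2-SVP. On the three bonds that form or break, the saddle point has an H2-S1 bond order of 0.39 at the transition state, an H2-C2 bond order of 0.51 and a C4-O9 bond order of 0.28. The ring's remaining bonds stand at a C2-C4 bond order of 1.32, an O9-C5 bond order of 1.54 and a C5-S1 bond order of 1.25. The oxygen in the ring carries a charge of -0.30 e on O9 at the reactant end of the path and then a charge of -0.43 e on O9 at the transition state.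

How far has each bond come? H2-S1 has covered 41% of the way to its product bond order, and H2-C2 has covered 44% of the way to its product bond order. H2-C2 and H2-S1 are about equally far along at the transition state. C4-O9 has covered 69% of the way to its product bond order at the transition state. Its breaking thus runs ahead of the forming of H2-S1, whereas the forecaster had assumed that breaking and forming would be about equally complete. The three forming and breaking bonds have made 51% of their change in bond order on average. The blind forecast that the transition state would be central holds: the saddle point is central.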